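In `CC(C)[Se:6]C.FC(F)(F)[C:1](=[O:9])[O:8][OH:5]>>CC(C)[Se@:6](C)=[O:5].FC(F)(F)[C:1]([OH:9])=[O:8]`, Se6 carries a methyl group and an isopropyl group, and it has no bond to oxygen yet. On the other side, C1 bears a trifluoromethyl group, the doubly bonded O9 and O8, and O8 is joined through O5 to H5, so the reacting chain runs from C1 through O8 and O5 to the terminal hydrogen. The step drawn here, read from left to right, is an oxidation of a selenide to the selenoxide by a peracid. Partner A is `C[Se:6]C(C)C`, which bears Se6, and partner B is `[O:9]=[C:1]([O:8][OH:5])C(F)(F)F`, which bears C1, H5, O5, O8 and O9.

Two bonds form, Se6-O5 and H5-O9, and two break, O5-H5 and O5-O8. In the same step C1-O9 drops to a single bond and O8-C1 rises to a double bond. O5 thus passes from O8 to Se6, while H5 passes from O5 to O9. Several questions are open. What do the four bonds look like at the saddle point? In what sequence do they change? Which partner gives electrons, and what does it cost to bend each into shape? How high is the barrier, and where does the step end?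

The saddle point, with a single imaginary frequency of 275i cm-1, has lengths of 2.55 Å for Se6-O5 and 1.92 Å for H5-O9 and 0.98 Å for O5-H5 and 1.63 Å for O5-O8 at the transition state. The path opens with O5-H5 at 1.00 Å at the reactant end of the path and O5-O8 at 1.43 Å. It closes with Se6-O5 at 1.68 Å at the product end of the path and H5-O9 at 1.06 Å. To measure how far each bond has come, note that charges are IAO charges and bond orders are Wiberg bond orders in the IAO basis, at B3LYP-D3(BJ)/def2-SVP. Se6-O5 has made 19% of its change in bond order at the transition state, and O5-O8 has made 27% of its change in bond order. For the hydrogen transfer, O5-H5 has made -11% of its change in bond order, and H5-O9 has made 10% of its change in bond order. The four forming and breaking bonds have made 11% of their change in bond order on average, and this is an early transition state. As for the sequence, along the path O5-O8 changes before O5-H5, and along the path H5-O9 and O5-H5 change together. The path has a single stage.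

Which way does charge flow between the partners? Partner A has given up 0.25 e of charge at the transition state, and partner B has taken up 0.25 e of charge at the transition state. On Se6 the calculation finds 0.15 e on Se6 at the reactant end of the path and 0.27 e on Se6 at the transition state. Energies come next: what follows is free energy (harmonic, 1 M) at ωB97M-V/def2-TZVP on geometries from B3LYP-D3(BJ)/def2-SVP in the gas phase, with each barrier counted from the complex of the two partners, wherever nothing else is named. The frontier orbitals offer a second view of the same question: the gap from the HOMO of partner B to the LUMO of partner A at B3LYP-D3(BJ)/def2-SVP, 9.2 eV, is larger than the gap from the HOMO of partner A to the LUMO of partner B at B3LYP-D3(BJ)/def2-SVP, 3.9 eV. Bending each partner into shape has its price as well: the electronic distortion energy of partner A at B3LYP-D3(BJ)/def2-SVP in the gas phase, 0.9 kcal/mol, is smaller than that of partner B, 9.4 kcal/mol. Once bent, the two partners meet with an electronic interaction energy of -15.4 kcal/mol between the two distorted partners at the transition state at B3LYP-D3(BJ)/def2-SVP in the gas phase.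

How high is the barrier? The calculation gives a 10.9 kcal/mol barrier in free energy (harmonic, 1 M) above the complex of the two partners at ωB97M-V/def2-TZVP//B3LYP-D3(BJ)/def2-SVP in the gas phase. The step ends with a reaction energy that comes to -44.2 kcal/mol in free energy (harmonic, 1 M) between the minima at the two ends of the path at ωB97M-V/def2-TZVP//B3LYP-D3(BJ)/def2-SVP in the gas phase.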